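The bonds to be made and broken in `C[Si](C)(C)O[C:5]1=[CH:2][C@H:1](C)[O:8]1>>C[Si](C)(C)O[C:5](/[CH:2]=[CH:1]/C)=[O:8]` are these: O8-C1 breaks, O8-C5 rises to a double bond, C2-C1 rises to a double bond, and C5-C2 drops to a single bond. The step drawn here, read from left to right, is a four-electron ring opening of a 2H-oxete.

The reactant is a small ring of four atoms, running O8, C1, C2, C5 and back to O8. O8 is the ring oxygen, joined by single bonds to C1 and to C5. C5 and C2 are the two alkene carbons of the ring and share its one double bond. C5 bears a trimethylsilyloxy group outside the ring, which puts two oxygens on that carbon: O8 and the silyloxy oxygen. C2 bears one hydrogen. C1 is the saturated ring carbon; it bears one hydrogen and a methyl group, and it is a stereocentre as drawn. The silyloxy group stands on neither list of changes: its oxygen stays on C5 on both sides of the arrow, and the silicon with its three methyl groups stays on that oxygen.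

The product is an open-chain silyl ester. C5 is now an ester carbonyl carbon, with O8 as its carbonyl oxygen, bonded to C5 alone. The new carbon-carbon double bond lies between C2 and C1, each with one hydrogen, and C1 also bears the methyl group. That methyl group and C5 are drawn trans across the new double bond.

Both barriers are electronic energies in the gas phase, counted from the reactant at its lowest located minimum, on geometries from B3LYP-D3(BJ)/def2-SVP. The barrier of this step: 18.4 kcal/mol at B3LYP-D3(BJ)/def2-SVP; 20.7 kcal/mol at ωB97M-V/def2-TZVP; the move, +2.3 kcal/mol. In its class, 206 steps computed alike, the same change comes to +3.3 kcal/mol in the median and to between +2.5 kcal/mol and +4.7 kcal/mol in eight of ten: this step lies under the lower end of that span. A next step of this class computed alike: its barrier at B3LYP-D3(BJ)/def2-SVP plus the class's median, give or take 1.4 kcal/mol, is what to expect at ωB97M-V/def2-TZVP: it held in eight of ten or more of these steps. On this step itself 18.4 kcal/mol with the median added gives 21.7 kcal/mol, 1.0 kcal/mol from the 20.7 kcal/mol at ωB97M-V/def2-TZVP: within that allowance.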